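`Cl[C@H:3]1[CH2:4][C@H:11]2[CH:7]=[CH:1][C@@H:6]1[CH:8]=[CH:5]2`

A single chlorine atom is the only substituent on the bicyclic skeleton of the reactant: it sits on C3, in the saturated bridge, and C4 beside it is a methylene group. C3 is bonded to the bridgehead C6, and C4 to the bridgehead C11. Each bridgehead carries one hydrogen and is flanked by two alkene carbons, C1 and C8 at C6, C7 and C5 at C11. The step is drawn as `Cl[C@H:3]1[CH2:4][C@H:11]2[CH:7]=[CH:1][C@@H:6]1[CH:8]=[CH:5]2>>Cl[CH:3]=[CH2:4].[cH:11]1[cH:7][cH:1][cH:6][cH:8][cH:5]1`. Read from the structures, the bonds C11-C4 and C6-C3 break, C3-C4 rises to a double bond, and the six-membered ring through C11, C7, C1, C6, C8 and C5 leaves as benzene, while the chlorine stays on C3.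

The step drawn here, read from left to right, is a retro-Diels-Alder loss of an alkene from a bicyclooctadiene to an arene.

The saddle point of this step and the minima on both sides were optimised at B3LYP-D3(BJ)/def2-SVP, and every other level in this discussion is a single point on those structures. How high does the barrier stand at each level, and how far apart do the levels place it? And how do the two sides of the reaction compare in energy at each of them?

Before any value, a word on convention: what follows is electronic energy at B3LYP-D3(BJ)/def2-SVP in the gas phase wherever nothing else is named, with each barrier counted from the reactant at its lowest located minimum. For the loss of the alkene from the bicyclic reactant, the saddle point stands at a barrier of 30.7 kcal/mol in electronic energy above the reactant at its lowest located minimum at B3LYP-D3(BJ)/def2-SVP in the gas phase. A change of basis set alone gives a barrier of 28.5 kcal/mol in electronic energy above the reactant at its lowest located minimum at B3LYP-D3(BJ)/def2-TZVP//B3LYP-D3(BJ)/def2-SVP in the gas phase. Exchanging the functional as well brings a barrier of 37.3 kcal/mol in electronic energy above the reactant at its lowest located minimum at ωB97X-D/def2-TZVP//B3LYP-D3(BJ)/def2-SVP in the gas phase.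

Now the two sides of the step, the alkene and the arene set against the reactant. The optimised minima carry a reaction energy of -3.6 kcal/mol in electronic energy between the separate, relaxed molecules of the two sides at B3LYP-D3(BJ)/def2-SVP in the gas phase. The single point with the new basis set yields a reaction energy of -9.4 kcal/mol in electronic energy between the separate, relaxed molecules of the two sides at B3LYP-D3(BJ)/def2-TZVP//B3LYP-D3(BJ)/def2-SVP in the gas phase. The single point with the other functional yields a reaction energy of -2.6 kcal/mol in electronic energy between the separate, relaxed molecules of the two sides at ωB97X-D/def2-TZVP//B3LYP-D3(BJ)/def2-SVP in the gas phase.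

What separates each single point from the barrier at the level of the optimisation remains to be stated, in the same sequence. For the first of them, set against B3LYP-D3(BJ)/def2-SVP, B3LYP-D3(BJ)/def2-TZVP//B3LYP-D3(BJ)/def2-SVP lowers the barrier, counted from the reactant at its lowest located minimum, by 2.1 kcal/mol, both in electronic energy in the gas phase. For the second, set against B3LYP-D3(BJ)/def2-SVP, ωB97X-D/def2-TZVP//B3LYP-D3(BJ)/def2-SVP raises the barrier, counted from the reactant at its lowest located minimum, by 6.7 kcal/mol, both in electronic energy in the gas phase.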